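If I trade the methyl group on an azide for a vinyl group, what happens to the barrier of its cycloaddition with an alkyne that carries an oxazole ring? The methyl member is drawn as `C[N:6]=[N+:8]=[N-:4].c1coc([C:5]#[CH:2])n1>>C[n:6]1[n:8][n:4][c:5](-c2ncco2)[cH:2]1`. The vinyl member starts from `C=C[N:6]=[N+:8]=[N-:4]` and the same alkyne, `[CH:2]#[C:5]c1ncco1`. N6 and N4 are the two ends of the azide, and C2 and C5 are the two alkyne carbons. C2 carries the hydrogen and C5 carries the oxazole ring. Two bonds form, N6-C2 and N4-C5, and the product has a new ring of five atoms. The changed group sits directly on N6, an atom that gains a bond in this step. Everything else in the two reactions is identical.

That leaves three things to ask. Does the swap touch the barrier, and in which direction? What happens to the bond at the changed atom? And what happens to the bond at the other end of the azide?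

For the energies, unless the sentence names something else, read every energy as electronic energy at ωB97M-V/def2-TZVP on geometries from B3LYP-D3(BJ)/def2-SVP in the gas phase and every barrier as measured from the separated molecules. On the barrier itself, from the methyl member to the vinyl member the barrier in electronic energy above the separated molecules at ωB97M-V/def2-TZVP//B3LYP-D3(BJ)/def2-SVP in the gas phase goes up by 1.5 kcal/mol, from 18.5 kcal/mol to 20.0 kcal/mol.

The bond to ask about next is N6-C2, at the atom that carries the changed group. N6-C2 at the transition state of the vinyl member, 2.16 Å, is longer than that bond at the transition state of the methyl member, 2.12 Å. The partner bond is N4-C5, at the other end of the azide. N4-C5 at the transition state of the vinyl member, 2.25 Å, is shorter than that bond at the transition state of the methyl member, 2.30 Å. Each transition state can also be read on its own terms: N4-C5 at the transition state of the methyl member, 2.30 Å, is longer than N6-C2, 2.12 Å, and N4-C5 at the transition state of the vinyl member, 2.25 Å, is longer than N6-C2, 2.16 Å.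

Distances are one ruler, and a chemist also wants to know how far each bond has come. Here bond orders are Wiberg bond orders in the IAO basis, at B3LYP-D3(BJ)/def2-SVP. At the transition state of the methyl member, N6-C2 and N4-C5 are about equally far along, and N6-C2 and N4-C5 are about equally far along at the transition state of the vinyl member. For the pair of new bonds, the mean share of their change in bond order that the two forming bonds have made at the transition state of the methyl member, 21%, and that at the transition state of the vinyl member, 21%, are about the same.

How evenly do the two bonds change? The synchronicity at the transition state of the methyl member, 0.89, is smaller than that at the transition state of the vinyl member, 0.95. And where on the path does this point sit? The transition state is early in both members.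

Where does the step end? The reaction energy in electronic energy between the separate, relaxed molecules of the two sides at ωB97M-V/def2-TZVP//B3LYP-D3(BJ)/def2-SVP in the gas phase for the methyl member, -79.3 kcal/mol, is lower than that for the vinyl member, -76.0 kcal/mol.

A final look at the two barriers: the barrier in electronic energy above the separated molecules at B3LYP-D3(BJ)/def2-SVP in the gas phase for the methyl member, 13.6 kcal/mol, and that for the vinyl member, 14.4 kcal/mol, are about the same.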